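The case before the forecaster is `c1cc(cc([C:7]#[CH:4])c1)C(Nc1ccc(CNC(OCc2cccnc2)=O)cc1)=O.[N:6](=[N+:5]=[N-:3])C1CCCCC1>>c1c(NC(c2cc(-[c:7]3[n:3][n:5][n:6](C4CCCCC4)[cH:4]3)ccc2)=O)ccc(c1)CNC(OCc1cccnc1)=O`. The forecaster thought that both new bonds would form in one step. In kind, the step is a cycloaddition of an azide to a terminal alkyne that gives the 1,4-triazole. The forecaster saw the drawings, the bonds that change, the method and the questions, but no number. In the drawn reactants C4 is the terminal alkyne carbon, carrying its hydrogen, and C7 is the alkyne carbon joined to the benzene ring. N6 is the azide nitrogen joined to the cyclohexane ring, and N3 is the terminal azide nitrogen. In the product C4-N6 and C7-N3 are the new bonds of the triazole ring.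

The forecaster judged that nothing would strongly activate the alkyne. It thought that the meta amide group would have only a mild electron-withdrawing effect. The forecaster assumed that the remote carbamate and pyridine groups would leave the electronics alone. The barrier should therefore stay close to that of simple azide and alkyne pairs. The forecaster pictured the barrier as mainly the cost of bending the azide and the alkyne. Early orbital interaction should offset that only in part. Conjugation of the aryl ring with the developing bonds should bring the barrier down slightly. Dispersion contact between the partners should help a little further. The secondary cyclohexyl group should add some cost next to N6.

On the lengths the forecaster reasoned that the aryl group could stabilise developing charge and radical character at C7. That should favour bond formation at the terminal carbon, and C4-N6 should run slightly ahead. It argued that C4 would be the more accessible alkyne carbon, which should partly compensate for the cyclohexyl group on N6. The forecaster expected C7-N3 to stay a little longer because that bond would have to reach a more substituted carbon conjugated with the ring.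

The geometries and energies were obtained with the neural network potential OrbMol v2. The potential approximates ωB97M-V with def2-TZVPD. A small network taught on like steps at the potential's target DFT level corrected both geometries and energies. The scale is gas-phase electronic energy, from the isolated molecules. The height of the step comes out as a 19.5 kcal/mol barrier. The blind forecast of 19.0 kcal/mol for the barrier lay 0.5 kcal/mol too low. The overall step carries a -75.4 kcal/mol reaction energy, between the separated, relaxed molecules of both sides. A single initial conformer underlies the barrier.

Now the geometry. The triazole ring of the drawn product carries a C4-N6 separation of 1.35 Å at the path's product end and a C7-N3 distance of 1.36 Å at the product end of the path. The charges and the Wiberg bond orders stem from GFN2-xTB. For the two bonds that form, the calculation reports a bond order of 0.26 for C4-N6 at the transition state and a bond order of 0.25 for C7-N3. The bonds inherited from the alkyne and the azide show a bond order of 2.53 for C4-C7, a bond order of 1.49 for N6-N5 and a bond order of 2.07 for N5-N3. Distances complete the account. The computed structure shows C4-N6 of length 2.12 Å at the transition state. The forecast of 2.14 Å for C4-N6 came out 0.02 Å too long. Across the other pair of atoms it has C7-N3 of length 2.17 Å in the transition state. The guess of 2.22 Å for C7-N3 turned out 0.05 Å too long.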